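I start with what the forecaster could see. It could see the drawn structures and the bonds that change. It could see no number of the calculation. I write the step down: `O=C[C:9]([CH:4]=[CH2:5])=[CH2:6].Brc1ccc(C[CH:7]=[O:1])cc1>>O=C[C:9]1=[CH:4][CH2:5][O:1][C@H:7](Cc2ccc(Br)cc2)[CH2:6]1`. The step drawn here, read from left to right, is a hetero-Diels-Alder reaction of a diene with a heterodienophile. Partner A is `[CH2:5]=[CH:4][C:9](=[CH2:6])C=O`, which bears C4, C5, C6 and C9, and partner B is `[O:1]=[CH:7]Cc1ccc(Br)cc1`, which bears O1 and C7.

I read the drawing now. C6-C7 forms. C5-O1 forms. That makes two new bonds and a ring of six atoms in the product, with O1 in it. C7-O1 drops to a single bond. C6-C9 drops to a single bond, and so does C4-C5. C9-C4 rises to a double bond. The formyl group stays on C9. C7 keeps its benzyl group, with bromine on the aryl ring.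

Next I retrace the forecast. The forecaster reasoned that a carbonyl group would be a poor dienophile for a neutral diene. It reasoned that the formyl group on C9 would drain electron density from C6. It thought C6 would then serve poorly as the nucleophilic end toward C7. It assumed the benzyl group on C7 would donate only weakly. The loss of freedom on bringing two molecules together should add to the free energy of activation. The forecaster concluded that the barrier would stand above that of an ordinary all-carbon cycloaddition.

Then the lengths. The forecaster reasoned that the polarised carbonyl group would drive C6-C7. It expected C5-O1 to stay the longer of the two, because oxygen would make a poor partner and a stiffer bond. It judged that bond formation averaged over both sites would be intermediate, so it concluded that the transition state would be central.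

Now the calculation, item by item. I commit to the geometry before any energy. The reacting atoms form a ring of six atoms at the transition state, on the exo path. Along the path the bonds change in one stage.

I take the carbon-carbon bond. The optimised structure has C6-C7 at 2.06 Å at the transition state. The forecast of 2.05 Å for C6-C7 turned out 0.01 Å too short, which counts as a hit.

Next the carbon-oxygen bond. The saddle point shows C5-O1 at 2.06 Å. The forecast of 2.30 Å for C5-O1 turned out 0.24 Å too long.

For scale I look at the finished ring. The path ends with C6-C7 at 1.53 Å at the product end of the path and C5-O1 at 1.40 Å.

I need a yardstick for bonding now: by bond order is meant the Wiberg bond order in the IAO basis, by charge the IAO charge, at B3LYP-D3(BJ)/def2-SVP. The new bonds carry a bond order of 0.45 for C6-C7 at the transition state and a bond order of 0.34 for C5-O1. The old framework carries a bond order of 1.35 for C9-C4, a bond order of 1.38 for C6-C9 and a bond order of 1.49 for C4-C5. The carbonyl group has a bond order of 1.46 for C7-O1.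

How far have the new bonds come? C6-C7 has covered 46% of the way to its product bond order, and C5-O1 has covered 35% of the way to its product bond order. On average the two forming bonds stand at 40% of their change in bond order. The blind forecast that the transition state would be central holds: the transition state is central.

Before any energy I fix the convention. Unless the sentence names something else, read every energy as free energy (low modes after Grimme, 1 M) at ωB97M-V/def2-TZVP on geometries from B3LYP-D3(BJ)/def2-SVP in the gas phase and every barrier as measured from the separated molecules.

The orbitals come next. Partner A has the HOMO of partner A at -6.9 eV at B3LYP-D3(BJ)/def2-SVP and the LUMO of partner A at -2.3 eV at B3LYP-D3(BJ)/def2-SVP. Partner B has the HOMO of partner B at -6.6 eV at B3LYP-D3(BJ)/def2-SVP and the LUMO of partner B at -1.0 eV at B3LYP-D3(BJ)/def2-SVP. The gap from the HOMO of partner B to the LUMO of partner A at B3LYP-D3(BJ)/def2-SVP, 4.3 eV, is smaller than the gap from the HOMO of partner A to the LUMO of partner B at B3LYP-D3(BJ)/def2-SVP, 6.0 eV.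

I check the flow of charge. Partner A has given up 0.17 e of charge at the transition state, and partner B has taken up 0.17 e of charge at the transition state.

Now the cost of reaching the saddle point. Both partners must distort, and then they interact. The 24.5 kcal/mol of electronic energy to distort partner A, the 13.5 kcal/mol of electronic energy to distort partner B and the electronic interaction energy of -21.0 kcal/mol between them add up to the barrier of 17.0 kcal/mol in electronic energy above the separated molecules at B3LYP-D3(BJ)/def2-SVP in the gas phase.

The whole step comes with a reaction energy of -14.9 kcal/mol in free energy (low modes after Grimme, 1 M) between the separate, relaxed molecules of the two sides at ωB97M-V/def2-TZVP//B3LYP-D3(BJ)/def2-SVP in the gas phase.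

One number is left, the climb in free energy. The calculation gives a barrier of 37.8 kcal/mol in free energy (low modes after Grimme, 1 M) above the separated molecules at ωB97M-V/def2-TZVP//B3LYP-D3(BJ)/def2-SVP in the gas phase. The blind forecast of 36.0 kcal/mol for the barrier in free energy (low modes after Grimme, 1 M) above the separated molecules at ωB97M-V/def2-TZVP//B3LYP-D3(BJ)/def2-SVP in the gas phase turned out 1.8 kcal/mol too low, which counts as a hit.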